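`C=[N:1][CH2:9]C.N[CH:8]=[O:3]`

The ring of atoms in which the bonds change holds four atoms at the saddle point, running N1, C8, O3, C9, and the reaction as drawn is `C=[N:1][CH2:9]C.N[CH:8]=[O:3]>>C=[N:1][CH:8](N)[O:3][CH2:9]C`.

The steps classed with this one are steps that start from two molecules, taken from a public data set and computed anew; they share one pattern of bonds with it: a carbon-nitrogen bond forms, a carbon-oxygen bond forms, a carbon-nitrogen bond breaks and a carbon-oxygen double bond becomes a single bond. For the class it counts which bonds change and which of them share an atom, nothing else in the molecules; no member has more than 10 non-hydrogen atoms.

What are the two molecules? One is an imine: N1 carries a methylene group through a double bond and is singly bonded to C9, the carbon of an ethyl group, with two hydrogens and a methyl group on it. The other is formamide: C8 carries an amino group and a hydrogen and is doubly bonded to O3.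

Which bond is which in this change? N1-C8 is the carbon-nitrogen bond that forms, joining the imine nitrogen to the formamide carbon. C9-O3 is the carbon-oxygen bond that forms, joining the ethyl group to the formamide oxygen. C9-N1 is the carbon-nitrogen bond that breaks, and C8-O3 drops to a single bond.

What is new in the product? N1 now bears C8 where the ethyl group stood, beside its double bond to the methylene carbon. C8 now bears four single bonds, to N1, O3, the amino group and the hydrogen. O3 now bears C8 and C9, two single bonds.

The two barriers are taken from the separated molecules; one level serves throughout, B3LYP-D3(BJ)/def2-SVP, for geometries and harmonic frequencies too; free energies are for ideal gases at 1 atm each, 298.15 K; in this class two molecules meet at the saddle point. Three terms lead from the electronic barrier to the free energy of activation: zero-point energy, thermal enthalpy, and minus the temperature times the entropy, each as a change. For this step the calculation gives 73.2 kcal/mol in electronic energy and 86.1 kcal/mol in free energy: its correction is +12.9 kcal/mol. Taken alone the entropy term amounts to +12.8 kcal/mol; joining two freely moving molecules into one unit at the saddle point trades translation and rotation for vibration. +14.0 kcal/mol is the median correction over 120 of the class's steps, and +11.8 kcal/mol to +15.4 kcal/mol holds four in five of them; the step told here lies inside that range. A margin of 2.2 kcal/mol around the electronic barrier plus 14.0 kcal/mol took in at least four in five of these steps: keep it for a further step. For this step the sum is 87.2 kcal/mol, the computed barrier 86.1 kcal/mol: a gap of 1.1 kcal/mol, inside the margin.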